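Look at what sits on the reacting atoms in `CC(=O)[N-:3][N+:6](C)=[CH2:5].Cl[C:8]#[CH:9]>>CC(=O)[N:3]1[N:6](C)[CH2:5][C:8](Cl)=[CH:9]1`. The left-hand partner has a chain of three atoms, N3, N6 and C5. What does each one carry? N3 bears the formal negative charge and an acetyl group, so a carbonyl carbon stands right next to it. N6 bears the formal positive charge and a methyl group, and a single bond joins it to N3. C5 is a methylene end with two hydrogens, held to N6 by a double bond. Now you turn to the other partner. It is an alkyne of two carbons: C8 carries the chlorine, C9 carries a hydrogen, and a triple bond joins them.

Which atoms can meet? The chain has two ends, N3 and C5, and the alkyne has two carbons, so a ring can close across them. The product tells you how the ends pair up: C5 is joined to C8, the carbon with the chlorine, and N3 is joined to C9, the carbon with the hydrogen. So the new bonds are C5-C8 and N3-C9, two bonds formed in the same step. Count the ring atoms in the product: N3, N6, C5, C8 and C9, five in all. What becomes of the old multiple bonds? C5-N6 drops to a single bond, and C5 is now a ring methylene between N6 and C8. C8-C9 is triple in the partner and double in the product, with the chlorine still on C8. The acetyl group stays on N3, the methyl group stays on N6, and the product carries no formal charges.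

So how high is this step? No structure was relaxed in a solvent: each number there rests on single points at the gas-phase geometries and is set against the gas phase; energies are electronic, at B3LYP-D3(BJ)/def2-SVP, the barrier counted from the complex of the two partners; 0.5 kcal/mol or less counts as about the same. The calculation finds a barrier of 11.9 kcal/mol in the gas phase for this step. Acetonitrile raises the barrier by 1.2 kcal/mol in the conductor-like model and raises it by 0.4 kcal/mol in SMD: the second counts as about the same as in the gas phase. Toluene raises the barrier by 0.6 kcal/mol in the conductor-like model and leaves it unchanged to the tenth of a kcal/mol in SMD: the second counts as about the same as in the gas phase. In the conductor-like model the barrier comes out 0.6 kcal/mol higher in acetonitrile than in toluene. By charge is meant the IAO charge. The labelled atoms are the nitrogens N3 and N6, the methylene carbon C5 and the alkyne carbons C8 and C9, and at them C5-C8 and N3-C9 form, C5-N6 drops to a single bond, and C8-C9 is triple in the partner and double in the ring. The labelled atoms bear 0.16 e less charge, whatever its sign, at the transition state than at the reactant end of the path. In every 100 steps computed alike whose labelled atoms bear over 0.10 e less charge, signs aside, at the transition state, acetonitrile in the conductor-like model lowers the barrier in 31, raises it in 34 and leaves it about the same in 35: this step belongs to the 34 with the higher barrier; in SMD acetonitrile leaves this step's barrier about the same.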